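The bonds that change carry their labels in `C([N:8](Cc1cccc2ccccc21)C)C(C#CC(C)(C)C)=C.C[CH2:4][Br:2]>>C=C(C#CC(C)(C)C)C[N@+:8](C)(Cc1cccc2ccccc12)[CH2:4]C.[Br-:2]`: N8-C4 forms and C4-Br2 breaks. The change drawn is an SN2 attack on an alkyl halide by a tertiary amine. In the substrate N8 carries three carbon groups, a methyl among them; in the product it carries four and a formal positive charge, and Br2 stands alone as bromide. C4 is the methylene carbon of the bromoethane, bonded to Br2 on one side of the arrow and to N8 on the other.

What has to be known before anyone quotes a height for this step? Which kind of energy is meant, and from which zero is it counted? One convention fixes the reading: barriers start from the separate molecules, in gas-phase electronic energy, where nothing else is named. The energies and structures were obtained with the neural network potential OrbMol v2. On that footing the saddle point carries a barrier of 19.2 kcal/mol in electronic energy above the separated molecules. One initial conformer stands behind the barrier.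

Is bare electronic energy the whole answer? The free energy here treats low modes after Grimme: each vibration's entropy lies between that of a harmonic oscillator and that of a free rotor, the softer the vibration the closer to the rotor, while zero-point energy and enthalpy stay harmonic. Free energy (low modes treated after Grimme, at 298 K and 1 atm) in place of electronic energy raises the barrier measured from the separate molecules by 15.0 kcal/mol. The saddle point then has a barrier of 34.2 kcal/mol in free energy above the isolated molecules.

Now the zero. Two molecules offer two of them: each molecule alone, or both held as one assembly. How far apart do those two lie? Back in electronic energy, the saddle point carries a barrier of 26.9 kcal/mol in electronic energy above the two partners' complex. From the complex of both partners the electronic barrier is 7.7 kcal/mol higher than from the separate molecules. And in free energy? There the saddle point has a barrier of 28.8 kcal/mol in free energy above the complex of the two partners. The potential imitates ωB97M-V/def2-TZVPD.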